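`C[C@@]1(C(F)(F)F)C[C@@H:2]2[N:9]=[N:5][C@@:1]1(C)[N:7]=[N:3]2>>C[C@@]1(C(F)(F)F)C[CH:2]=[N:9][N:5]=[C:1]1C.[N:3]#[N:7]`

`CC1(C)C[C@H:2]2[N:9]=[N:5][C@:1]1(C)[N:7]=[N:3]2>>CC1(C)C[CH:2]=[N:9][N:5]=[C:1]1C.[N:3]#[N:7]`

The pair shown is made of two reactions of a single class: each time, from left to right as drawn, a retro-Diels-Alder loss of dinitrogen from the bridged adduct of an azine and an alkene or allene.

One group is swapped: the trifluoromethyl member carries a trifluoromethyl group where the methyl member carries a methyl group. On the left-hand side of each member stands a single bridged molecule, in which the bridgehead carbons C1 and C2 are tied by three bridges: N5 and N9, N3 and N7, and a two-carbon bridge of a methylene and a quaternary carbon. On the right-hand side stand two molecules, dinitrogen and a six-membered ring with two neighbouring nitrogens. In both members C1-N7 and N3-C2 break, and these are the bonds that are gone. No new connection between atoms appears on the right-hand side; what it has are bonds of a new order. N7-N3 rises to a triple bond, and that pair of atoms is the dinitrogen. C1-N5 and C2-N9 each rise to a double bond, and N9-N5 drops to a single bond. The changed group sits on the quaternary carbon, on both sides. That carbon is bonded to C1, so the group stands on a neighbour of an atom whose bonds change. The methylene lies between that carbon and C2.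

Lower means more negative or less positive, and a lower member is named only where the two differ by more than 1.0 kcal/mol; the level B3LYP-D3(BJ)/def2-SVP and the gas phase are common to the four reaction energies; structures are not part of the comparison: reactants and products are those of B3LYP-D3(BJ)/def2-SVP, and so are the harmonic frequencies; right-hand side less left-hand side, taken between the separate, relaxed molecules of the two sides: that is either member's reaction energy; in the free energies the temperature is 298.15 K and each molecule is an ideal gas at 1 atm; where one molecule becomes two, vibration is traded for the free motion of a further molecule, and the entropy so gained puts the reaction energy in free energy below the electronic one.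

In electronic energy, -33.6 kcal/mol is computed as the reaction energy of the trifluoromethyl member, -32.6 kcal/mol as that of the methyl member; with a difference of 1.0 kcal/mol no lower member is named.

In free energy the reaction energy of the trifluoromethyl member is -48.8 kcal/mol and that of the methyl member -47.6 kcal/mol; the trifluoromethyl member's reaction energy is the lower of the two, by 1.2 kcal/mol.

Subtracting the trifluoromethyl member's reaction energy from the methyl member's gives the energy of a formal exchange: the methyl member's reaction forwards, the trifluoromethyl member's backwards.

From electronic energy to free energy, -15.2 kcal/mol is the shift of the trifluoromethyl member's reaction energy and -15.0 kcal/mol that of the methyl member's: the difference goes from +1.0 kcal/mol to +1.2 kcal/mol, a change of 0.2 kcal/mol.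

In this class, where 416 pairs of 385 reactions are counted, the median shift of a reaction energy is 15.3 kcal/mol in size, the median change of a difference 0.2 kcal/mol; eight in ten differences change by 0.4 kcal/mol or less; ranking is possible in electronic energy for 191 pairs: in free energy the ranking comes out the same in 174, opposite in none, too close to call in 17; the pairs counted for the class include this pair.

In the case of one more pair from this class, no correction is applied: the difference in electronic energy is taken over in free energy, and eight times out of ten that misses by 0.4 kcal/mol or less; the lower member stays the lower in 174 of 191 pairs that can be ranked; for a single reaction energy the median shift is 15.3 kcal/mol: at least twice a difference's 0.2 kcal/mol; whether the harmonic treatment is right in itself, these counts do not say.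

For this pair the rule is off by 0.2 kcal/mol, a miss within the 0.4 kcal/mol that covers eight pairs in ten; the call is too close in electronic energy; in free energy the lower reaction energy belongs to the trifluoromethyl member.

How often such an estimate holds was counted on some computed cases of the class; for further cases it may hold less often.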